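`C[N:2](C)CC1CC1.CO[CH2:7][Br:5]`

N2-C7 has to be made and C7-Br5 has to be broken in `C[N:2](C)CC1CC1.CO[CH2:7][Br:5]>>CO[CH2:7][N+:2](C)(C)CC1CC1.[Br-:5]`. As drawn, from left to right, this step is a Menshutkin reaction (an amine with an alkyl halide). Two molecules go in and two charged species come out. The amine has two methyl groups and a methylene link to a three-membered ring. On the other partner, C7 carries the methoxy oxygen and Br5. In the same step N2-C7 forms and C7-Br5 breaks, leaving N2 with four carbons and a formal positive charge, and Br5 as a free bromide.

A chemist planning this wants one number for the climb. How high is the barrier? Which kind of energy does a quoted figure stand for, and from which starting point is it counted? How far do the figures for one saddle point spread?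

To keep the bookkeeping straight, energies are given in electronic energy at ωB97M-V/def2-TZVP//B3LYP-D3(BJ)/ma-def2-SVP (with p functions on hydrogen) in a conductor-like polarizable continuum model of acetonitrile, unless something else is named, and a barrier is counted from the separated molecules; the geometries were optimised in that medium too. The bare figure for this saddle point is a barrier in electronic energy above the separated molecules at ωB97M-V/def2-TZVP//B3LYP-D3(BJ)/ma-def2-SVP (with p functions on hydrogen) in a conductor-like polarizable continuum model of acetonitrile that comes to 2.5 kcal/mol. That is one number for one structure, and the same structure carries others.

The vibrations go in next, and the calculation arrives at a barrier in electronic energy with zero-point energy above the separated molecules at ωB97M-V/def2-TZVP//B3LYP-D3(BJ)/ma-def2-SVP (with p functions on hydrogen) in a conductor-like polarizable continuum model of acetonitrile that comes to 3.1 kcal/mol. The next stop is a barrier in enthalpy above the separated molecules at ωB97M-V/def2-TZVP//B3LYP-D3(BJ)/ma-def2-SVP (with p functions on hydrogen) in a conductor-like polarizable continuum model of acetonitrile that comes to 3.5 kcal/mol. Free energy comes after that, and the computed figure is a barrier in free energy (harmonic, 1 atm) above the separated molecules at ωB97M-V/def2-TZVP//B3LYP-D3(BJ)/ma-def2-SVP (with p functions on hydrogen) in a conductor-like polarizable continuum model of acetonitrile that comes to 13.4 kcal/mol. The soft vibrations can be handled another way, and that treatment brings a barrier in free energy (low modes after Grimme, 1 atm) above the separated molecules at ωB97M-V/def2-TZVP//B3LYP-D3(BJ)/ma-def2-SVP (with p functions on hydrogen) in a conductor-like polarizable continuum model of acetonitrile that comes to 15.1 kcal/mol. A standard state is the reference concentration or pressure at which the free energy of each dissolved molecule is quoted. Switching the standard state, the calculation reaches a barrier in free energy (harmonic, 1 M) above the separated molecules at ωB97M-V/def2-TZVP//B3LYP-D3(BJ)/ma-def2-SVP (with p functions on hydrogen) in a conductor-like polarizable continuum model of acetonitrile that comes to 11.5 kcal/mol. With the low-mode treatment on that same standard state, the step carries a barrier in free energy (low modes after Grimme, 1 M) above the separated molecules at ωB97M-V/def2-TZVP//B3LYP-D3(BJ)/ma-def2-SVP (with p functions on hydrogen) in a conductor-like polarizable continuum model of acetonitrile that comes to 13.2 kcal/mol.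

All of these start from the two molecules apart. The two partners also form a complex at the reactant end of the path, a minimum of its own, and the count can start there. Starting there, the step has a barrier in electronic energy above the complex of the two partners at ωB97M-V/def2-TZVP//B3LYP-D3(BJ)/ma-def2-SVP (with p functions on hydrogen) in a conductor-like polarizable continuum model of acetonitrile that comes to 4.0 kcal/mol. Counted the same way, the step also has a barrier in free energy (harmonic, 1 M) above the complex of the two partners at ωB97M-V/def2-TZVP//B3LYP-D3(BJ)/ma-def2-SVP (with p functions on hydrogen) in a conductor-like polarizable continuum model of acetonitrile that comes to 6.4 kcal/mol. How far apart do the two zeros lie? Counted from the complex of the two partners the barrier in electronic energy at B3LYP-D3(BJ)/ma-def2-SVP (with p functions on hydrogen) in a conductor-like polarizable continuum model of acetonitrile is 2.8 kcal/mol higher than counted from the separated molecules. The depth of the complex is no sharp number here: in a double-zeta basis close partners borrow each other's basis functions, and that lowers both the complex and the transition state by a few kcal/mol against the separated molecules.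

At the end of the path stand `COC[N+](C)(C)CC1CC1` and `[Br-]`. The step shows a reaction energy of -26.3 kcal/mol in electronic energy between the minima at the two ends of the path at B3LYP-D3(BJ)/ma-def2-SVP (with p functions on hydrogen) in a conductor-like polarizable continuum model of acetonitrile. The path has a reaction energy of -26.8 kcal/mol in electronic energy between the minima at the two ends of the path at ωB97M-V/def2-TZVP//B3LYP-D3(BJ)/ma-def2-SVP (with p functions on hydrogen) in a conductor-like polarizable continuum model of acetonitrile.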